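The bonds to name in `C[C:5]1=[C:1](c2ccncc2)[CH2:9][C:7](=O)[O:6][CH2:3]1>>C[C:5]([C:1](c1ccncc1)=[CH2:9])=[CH2:3].O=[C:7]=[O:6]` are C9-C7 and C3-O6, the two that break. As drawn, from left to right, this step is a retro-hetero-Diels-Alder loss of carbon dioxide from a 3,6-dihydro-2-pyranone to a diene.

The reactant `C[C:5]1=[C:1](c2ccncc2)[CH2:9][C:7](=O)[O:6][CH2:3]1` is a six-membered cyclic ester with one carbon-carbon double bond in its ring. Going round from the methylene carbon C9, the ring passes through the carbonyl carbon C7, the ring oxygen O6, the second methylene carbon C3 and the alkene carbons C5 and C1, and C1 closes back onto C9. C5 carries a methyl group. C1 carries a pyridine ring, joined through the ring carbon opposite the nitrogen. C7 carries a carbonyl oxygen beside O6.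

The product side holds two separate molecules, the diene `[CH2:3]=[C:5](C)[C:1](=[CH2:9])c1ccncc1` and carbon dioxide `O=[C:7]=[O:6]`. The carbon dioxide is built from C7, O6 and the carbonyl oxygen. No two atoms that were apart in the reactant end up bonded. The new double bonds lie on bonds already present: C9-C1 rises to a double bond, C5-C3 rises to a double bond and O6-C7 rises to a double bond, while C1-C5 drops to a single bond. In the diene, C3 and C9 are the methylene ends, and C5 and C1 are the inner carbons.

The comparison is of electronic energies in the gas phase; reaction energies are differences between the separate, relaxed molecules of the two sides; the geometries come from B3LYP-D3(BJ)/def2-SVP and stay the same at both levels. The reaction energy of this step is 0.0 kcal/mol at B3LYP/def2-SVP, 4.1 kcal/mol at B3LYP-D3(BJ)/def2-SVP: the reaction energy shifts by +4.1 kcal/mol. Among the 492 steps counted for this class, the shift has a median of +4.3 kcal/mol, eight of ten from +3.6 kcal/mol to +5.9 kcal/mol; this step is among those counted and lies inside that span. With a further step of this class in hand, the estimate of the reaction energy at B3LYP-D3(BJ)/def2-SVP is the value at B3LYP/def2-SVP plus 4.3 kcal/mol, allowing 1.6 kcal/mol, that span's farthest reach from its median; such a margin covers the move from one level to the other and says nothing of the error left at the second. This step by the rule: 0.0 kcal/mol plus 4.3 kcal/mol comes to 4.3 kcal/mol; the value computed at B3LYP-D3(BJ)/def2-SVP is 4.1 kcal/mol; the difference, 0.2 kcal/mol, is inside the margin.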